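The acetoxymethyl member: `CC(=O)OC[N+:4]([BH-:5](C)C)=[C:2](C)C>>CC(=O)OC[N:4]([B:5](C)C)[CH:2](C)C`. The difluoromethyl member: `C[BH-:5](C)[N+:4](C(F)F)=[C:2](C)C>>C[B:5](C)[N:4](C(F)F)[CH:2](C)C`. Read from left to right, both reactions drawn here are of one class: each is a hydride shift from boron to carbon in the Lewis adduct of a borane and an imine.

Same in both members: the core. B5 carries two methyl groups and the hydrogen H5, and it is bonded to N4, which is doubly bonded to C2; C2 has two methyl groups of its own. As drawn, N4 bears the formal plus charge and B5 the formal minus charge. The bond changes are also shared: H5-C2 forms and B5-H5 breaks, so H5 passes between two atoms that are both attached to N4, and C2-N4 drops to a single bond.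

The one group that differs is the third substituent on N4, an end of C2-N4 and the direct neighbour of both C2 and B5. In the acetoxymethyl member it is a methylene carbon with the oxygen of an acetate ester on it. In the difluoromethyl member it is a carbon bearing one hydrogen and two fluorines. Neither group has a bond that forms or breaks as drawn.

Each product is neutral as drawn. B5 has its two methyl groups and N4 as its three neighbours, and C2 is now a saturated carbon carrying the former H5, two methyl groups and N4, which makes an isopropyl group on nitrogen.

No lower barrier is named where the two lie within 1.0 kcal/mol; all barriers here come from one level, B3LYP-D3(BJ)/def2-SVP, in the gas phase; the two barriers have the same kind of zero: the reactant at its lowest located minimum; the geometries come from B3LYP-D3(BJ)/def2-SVP for both kinds of energy, the harmonic frequencies from the same level; for the free energies every molecule counts as an ideal gas at 1 atm and 298.15 K. In electronic energy one finds a barrier of 22.7 kcal/mol for the acetoxymethyl member and of 20.7 kcal/mol for the difluoromethyl member; between the two lies a gap of 2.0 kcal/mol, the difluoromethyl member being the lower. In free energy, the acetoxymethyl member has a barrier of 22.0 kcal/mol and the difluoromethyl member one of 20.9 kcal/mol, a gap of 1.1 kcal/mol with the difluoromethyl member as the lower. From electronic energy to free energy the acetoxymethyl member's barrier moves by -0.7 kcal/mol and the difluoromethyl member's by +0.2 kcal/mol; the gap between the two, counted as the difluoromethyl member's barrier less the acetoxymethyl member's, changes from -2.0 kcal/mol to -1.1 kcal/mol, by 0.9 kcal/mol. With 130 pairs of 95 reactions of this class counted, the sizes of the moves have these medians: 0.8 kcal/mol for a barrier, 0.6 kcal/mol for a gap; for eight of ten gaps the move is 1.3 kcal/mol or less; the order that is called in electronic energy, in 83 pairs, stands in free energy in 74, is turned round in none and is too close to call in 9; the count takes in this pair too. Where a further pair of the class comes in, the gap in free energy is usually found within 1.3 kcal/mol of the gap in electronic energy; a single barrier moves further, though by less than twice as much: 0.8 kcal/mol in the median against 0.6 kcal/mol; none of these numbers says how accurate the harmonic treatment is. Here the gap moves by 0.9 kcal/mol, which is within the allowance of 1.3 kcal/mol; and the order stands: the lower barrier is the difluoromethyl member's in electronic energy and in free energy.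

How often such an estimate holds was counted on some computed cases of the class; for further cases it may hold less often.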